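The step as drawn is `C[C@@H:7]([CH:1]=[CH2:4])[CH2:2][C:6](C(F)(F)F)=[CH2:9]>>C/[CH:7]=[CH:1]/[CH2:4][CH2:9][C:6](C(F)(F)F)=[CH2:2]`. The forecaster reasoned at once that one bond would open and another would close in a single movement across a ring of six atoms. As drawn, from left to right, this step is a Cope rearrangement.

What can be read from the drawing alone? C7 carries the methyl group and stands between C1 and C2, and C6 carries the trifluoromethyl group. C7-C2 breaks and C4-C9 forms. C4-C1 drops to a single bond and C1-C7 rises to a double bond; C6-C9 drops to a single bond and C2-C6 rises to a double bond.

What should the barrier be, then? The forecaster pictured the six reacting atoms in a boat. It reasoned that the two three-carbon halves would lie eclipsed and repel each other in a way that a chair would avoid. It judged that the boat would stand above the chair in energy. The methyl group on C7 should weaken C7-C2 slightly and take a little off the barrier. The trifluoromethyl group on C6 should have only a small influence.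

What should the two partial bonds look like? The forecaster reasoned that the methyl group would leave C7-C2 somewhat longer than C4-C9. It argued that weak overlap in the boat would keep both bonds long and close to balance. And where on the path should the saddle point lie? The forecaster concluded that the transition state would be central.

Each of these claims needs its own number, so the questions come one at a time. Does one saddle point join the two structures? The optimised structure has a single imaginary frequency of 509i cm-1, and the path runs in one stage. At that saddle point the six reacting atoms lie roughly as in the boat form of cyclohexane.

How long are the two partial bonds there? The bond that breaks begins as a C7-C2 distance of 1.56 Å at the reactant end of the path. Between its two ends stands a C7-C2 distance of 2.18 Å at the transition state; the forecast of 2.25 Å for C7-C2 is 0.07 Å longer than the calculated value and counts as a hit. The other bond ends up as a C4-C9 distance of 1.54 Å at the product end of the path. On the way there stands a C4-C9 distance of 2.19 Å at the transition state. The forecast of 2.15 Å for C4-C9 is 0.04 Å shorter than the calculated value and counts as a hit. Set side by side, C4-C9 at the transition state, 2.19 Å, and C7-C2, 2.18 Å, are about the same.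

Distances give positions of atoms, and the question of how far each bond has changed calls for bond orders. The charges are IAO charges and the bond orders are of Wiberg's kind, in the IAO basis, at B3LYP-D3(BJ)/def2-SVP. The two bonds in question carry a C4-C9 bond order of 0.41 at the transition state and a C7-C2 bond order of 0.41. Among the carbons C7, C1 and C4 the ring has a C1-C7 bond order of 1.43 and a C4-C1 bond order of 1.48. Among C2, C6 and C9 it has a C2-C6 bond order of 1.43 and a C6-C9 bond order of 1.43.

How do those orders measure up against the two ends of the path? C4-C9 has made 42% of its change in bond order, and C7-C2 has made 57% of its change in bond order. The two forming and breaking bonds have made 50% of their change in bond order on average. And the motion across the saddle point itself? Of the stretching of the two forming and breaking bonds in the imaginary mode, C4-C9 makes up 53%.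

So where on the path does the saddle point stand? The blind forecast that the transition state would be central holds: this is a central transition state.

The energy remains, and its convention has to be fixed before any value can be read. What follows is electronic energy at ωB97M-V/def2-TZVP on geometries from B3LYP-D3(BJ)/def2-SVP in the gas phase, with each barrier counted from the reactant at its lowest located minimum, wherever nothing else is named. How do the two ends of the step compare? The calculation gives a -1.4 kcal/mol reaction energy at ωB97M-V/def2-TZVP//B3LYP-D3(BJ)/def2-SVP in the gas phase, in electronic energy, between the reactant and the product, each at its lowest located minimum. And how high is the pass between them? The climb comes out as a barrier of 43.9 kcal/mol at ωB97M-V/def2-TZVP//B3LYP-D3(BJ)/def2-SVP in the gas phase, in electronic energy, above the reactant at its lowest located minimum. The blind forecast of 40.0 kcal/mol for the barrier in electronic energy above the reactant at its lowest located minimum at ωB97M-V/def2-TZVP//B3LYP-D3(BJ)/def2-SVP in the gas phase lies 3.9 kcal/mol under the calculated value.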